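`c1ccc([C:8]#[N+:5][CH2-:6])cc1.COCC[C:1]#[CH:7]`

Start with what sits where. C8 carries the phenyl group and is bonded to N5, and N5 carries C6, a methylene end with a formal negative charge, while N5 itself has a formal positive charge. In the other partner C1 bears the methoxyethyl chain and C7 is the terminal alkyne carbon with its hydrogen. Step as drawn: `c1ccc([C:8]#[N+:5][CH2-:6])cc1.COCC[C:1]#[CH:7]>>COCC[C:1]1=[CH:7][CH2:6][N:5]=[C:8]1c1ccccc1`. New bonds to make: C8-C1 and C6-C7. In the product C8 is double-bonded to N5 and C1 is double-bonded to C7. The product holds a five-membered ring with one nitrogen in it.

As drawn, from left to right, this step is a 1,3-dipolar cycloaddition of a nitrile ylide to an alkyne.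

The forecaster reasoned that the ylide had a very high-lying occupied frontier orbital. It reasoned that the ylide was already bent and should need little distortion. It expected a low barrier even with an unactivated triple bond. The forecaster reasoned that a high-energy dipole and a triple bond would become two new carbon-carbon sigma bonds and two double bonds within the ring. It expected the phenyl group to stay conjugated with the new imine. It expected an exothermic step.

Now the height of the climb, and first the convention: unless something else is named, an energy here is an electronic energy at ωB97M-V/def2-TZVP on geometries from B3LYP-D3(BJ)/def2-SVP in the gas phase, and a barrier is counted from the separated molecules. The calculation gives an 8.6 kcal/mol barrier in electronic energy above the separated molecules at ωB97M-V/def2-TZVP//B3LYP-D3(BJ)/def2-SVP in the gas phase. The blind forecast of 10.0 kcal/mol for the barrier in electronic energy above the separated molecules at ωB97M-V/def2-TZVP//B3LYP-D3(BJ)/def2-SVP in the gas phase was 1.4 kcal/mol too high, which counts as a hit.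

That is the bare electronic number, so next I go through the other kinds of energy. With zero-point energy in, the climb comes out as a 9.6 kcal/mol barrier in electronic energy with zero-point energy above the separated molecules at ωB97M-V/def2-TZVP//B3LYP-D3(BJ)/def2-SVP in the gas phase. The enthalpy of activation is the heat content of the saddle point minus that of the separated molecules, with zero-point and thermal energy counted in. For enthalpy I note a 9.2 kcal/mol barrier in enthalpy above the separated molecules at ωB97M-V/def2-TZVP//B3LYP-D3(BJ)/def2-SVP in the gas phase. Free energy is next, and the harmonic figure stands at a 22.6 kcal/mol barrier in free energy (harmonic, 1 atm) above the separated molecules at ωB97M-V/def2-TZVP//B3LYP-D3(BJ)/def2-SVP in the gas phase. Swapping the treatment of the low modes gives a 23.4 kcal/mol barrier in free energy (low modes after Grimme, 1 atm) above the separated molecules at ωB97M-V/def2-TZVP//B3LYP-D3(BJ)/def2-SVP in the gas phase. Changing the standard state gives a 20.7 kcal/mol barrier in free energy (harmonic, 1 M) above the separated molecules at ωB97M-V/def2-TZVP//B3LYP-D3(BJ)/def2-SVP in the gas phase. The same switch on the low-mode figure gives a 21.5 kcal/mol barrier in free energy (low modes after Grimme, 1 M) above the separated molecules at ωB97M-V/def2-TZVP//B3LYP-D3(BJ)/def2-SVP in the gas phase. For my own reference, going from electronic energy to free energy (harmonic, 1 atm) at B3LYP-D3(BJ)/def2-SVP in the gas phase raises the barrier, counted from the separated molecules, by 14.0 kcal/mol.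

Now hold the geometries fixed and change only the level. The barrier in electronic energy above the separated molecules in the gas phase, always with the saddle point and the minima on both sides as optimised at B3LYP-D3(BJ)/def2-SVP, comes to 5.4 kcal/mol at B3LYP-D3(BJ)/def2-SVP, 6.2 kcal/mol at M06-2X/6-31G(d), 5.8 kcal/mol at PBE0-D3(BJ)/def2-TZVP, 9.1 kcal/mol at ωB97X-D/def2-TZVP and 8.6 kcal/mol at ωB97M-V/def2-TZVP. Against the geometry's own level, going from B3LYP-D3(BJ)/def2-SVP to M06-2X/6-31G(d)//B3LYP-D3(BJ)/def2-SVP, in electronic energy in the gas phase, moves the barrier, counted from the separated molecules, by 0.8 kcal/mol, which counts as about the same. Next, going from B3LYP-D3(BJ)/def2-SVP to PBE0-D3(BJ)/def2-TZVP//B3LYP-D3(BJ)/def2-SVP, in electronic energy in the gas phase, moves the barrier, counted from the separated molecules, by 0.4 kcal/mol, which counts as about the same. And for the third comparison, going from B3LYP-D3(BJ)/def2-SVP to ωB97X-D/def2-TZVP//B3LYP-D3(BJ)/def2-SVP, in electronic energy in the gas phase, raises the barrier, counted from the separated molecules, by 3.7 kcal/mol.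

Last question: where the step leads. The path ends at a -87.8 kcal/mol reaction energy in electronic energy between the minima at the two ends of the path at ωB97M-V/def2-TZVP//B3LYP-D3(BJ)/def2-SVP in the gas phase. The geometry's level has a -82.8 kcal/mol reaction energy in electronic energy between the minima at the two ends of the path at B3LYP-D3(BJ)/def2-SVP in the gas phase. The step also shows a -94.1 kcal/mol reaction energy in electronic energy between the separate, relaxed molecules of the two sides at ωB97M-V/def2-TZVP//B3LYP-D3(BJ)/def2-SVP in the gas phase. The blind forecast of -78.0 kcal/mol for the reaction energy in electronic energy between the separate, relaxed molecules of the two sides at ωB97M-V/def2-TZVP//B3LYP-D3(BJ)/def2-SVP in the gas phase was 16.1 kcal/mol too high.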